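The ring of atoms in which the bonds change belongs to this reaction: `CC(C)/[CH:3]=[S+:5]/[O-:8].FC(F)(F)[CH:7]=[CH2:9]>>CC(C)[C@H:3]1[S:5][O:8][CH2:9][C@H:7]1C(F)(F)F`. At the transition state that ring holds five atoms, C3, S5, O8, C9 and C7, and its shape is endo. Three of the five come from `CC(C)/[CH:3]=[S+:5]/[O-:8]`: C3 carries the isopropyl group and one hydrogen and is doubly bonded to S5, which bears a formal positive charge and carries O8, which bears a formal negative charge. The other two come from `[CH2:9]=[CH:7]C(F)(F)F`: C7 carries the trifluoromethyl group and one hydrogen, and C9 is the methylene end of the double bond. Each end of the three-atom unit has to meet one end of the two-atom unit, and the labels say which pairs join: C3 with C7, O8 with C9. C3-C7 forms and O8-C9 forms in the same step. C3-S5 drops to a single bond, and C7-C9 drops to a single bond. S5-O8 is drawn as a single bond on both sides of the arrow. The formal charges on S5 and O8 stand in the three-atom unit alone, and the product as drawn carries none. The product, `CC(C)[C@H:3]1[S:5][O:8][CH2:9][C@H:7]1C(F)(F)F`, is a ring of five atoms as drawn, with S5 bonded to C3 and O8, and O8 bonded to C9. The isopropyl group stands on C3 and the trifluoromethyl group on the neighbouring C7, and C9 is a methylene between C7 and O8. C3 and C7 are the two stereocentres as drawn, each with one hydrogen. What remains is the height of this saddle point over the complex of the two partners.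

Energies are electronic, at B3LYP-D3(BJ)/def2-SVP; the barrier is counted from the complex of the two partners; each number in a solvent rests on single points at the gas-phase geometries and is set against the gas phase; 0.5 kcal/mol or less counts as about the same. For this step the calculation gives a barrier of 15.0 kcal/mol in the gas phase. In the conductor-like model acetonitrile raises the barrier by 1.0 kcal/mol and toluene raises it by 0.5 kcal/mol: the second counts as about the same as in the gas phase. In SMD acetonitrile raises the barrier by 0.2 kcal/mol and toluene raises it by 0.1 kcal/mol: both count as about the same as in the gas phase. For acetonitrile SMD leaves the barrier 0.8 kcal/mol below the conductor-like model's, the larger of the two gaps between the models. By charge is meant the IAO charge. The labelled atoms are C3, S5 and O8 of the three-atom unit and C7 and C9 of the two-atom unit: at them C3-C7 and O8-C9 form, and C3-S5 and C7-C9 each drop to a single bond. Signs aside, the labelled atoms bear 0.48 e less charge at the transition state than at the reactant end of the path. Of every 100 steps computed alike whose labelled atoms bear over 0.10 e less charge, signs aside, at the transition state, acetonitrile in the conductor-like model lowers the barrier in 31, leaves it about the same in 35 and raises it in 34: this step is one of the 34 with the higher barrier; in SMD acetonitrile leaves this step's barrier about the same. A basis as small as def2-SVP describes oxidised sulfur poorly. With the geometries unchanged, a better level, ωB97M-V/def2-TZVP, gives this step a gas-phase barrier of 23.6 kcal/mol.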